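`C[C:3]1(C)[CH2:5][N:2](c2cccc(Cl)c2)[C:6]1=O`

The bonds to name are C3-C6 and C5-N2, which have to be broken in this reaction: `C[C:3]1(C)[CH2:5][N:2](c2cccc(Cl)c2)[C:6]1=O>>C[C:3](C)=[CH2:5].O=[C:6]=[N:2]c1cccc(Cl)c1`. As drawn, from left to right, this step is a [2+2] cycloreversion of a beta-lactam to an alkene and an isocyanate. The reactant is a four-membered ring of C3, C5, N2 and C6. C3 is a quaternary carbon: it carries two methyl groups and stands between C5 and C6. C5 is a methylene carbon linking C3 to N2. N2 is the ring nitrogen of an amide: it bears a phenyl ring with a chlorine meta to N2, and it is joined to C6. C6 is the carbonyl carbon, double-bonded to its oxygen. Breaking C3-C6 and C5-N2 opens the ring across opposite sides and leaves two separate molecules. No new bond joins atoms that were apart in the reactant. C3-C5 rises to a double bond, which gives the alkene, with two methyl groups on C3 and two hydrogens on C5. N2-C6 rises to a double bond, which gives the isocyanate, where C6 now carries double bonds to both N2 and oxygen. In this class one molecule passes through the saddle point; level, geometries and harmonic frequencies: B3LYP-D3(BJ)/def2-SVP, gas phase; both barriers count from the reactant at its lowest located minimum. Vibrations keep half a quantum each even at absolute zero: the zero-point energy; its change on the way to the saddle point goes into the barrier. This step's barrier goes from 57.5 kcal/mol in electronic energy to 54.4 kcal/mol with zero-point energy: by -3.1 kcal/mol. The corrections of 46 counted steps of the class have a median of -3.3 kcal/mol; four fifths lie from -3.5 kcal/mol to -2.5 kcal/mol; the step told here lies inside that range. On a further step of the class take 3.3 kcal/mol off the electronic barrier and keep a margin of 0.8 kcal/mol: that held in at least four of five counted steps. What the median correction gives here, 54.2 kcal/mol, misses the computed 54.4 kcal/mol by 0.2 kcal/mol: inside the margin.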